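`CC[C@@H:5](C(F)(F)F)[C:7](=O)[CH:6]=[N+:3]=[N-:1]>>CC[C@@H:5](C(F)(F)F)[CH:6]=[C:7]=O.[N:3]#[N:1]`

`CC[C@@H:5](CC#N)[C:7](=O)[CH:6]=[N+:3]=[N-:1]>>CC[C@@H:5](CC#N)[CH:6]=[C:7]=O.[N:3]#[N:1]`

The pair shown is made of two reactions of a single class: each time, from left to right as drawn, a Wolff rearrangement.

The trifluoromethyl member and the cyanomethyl member share one reacting core: a carbonyl carbon, C7, with the diazo carbon C6 on one side and C5, which also carries an ethyl group and a hydrogen, on the other. The diazo unit is the chain C6, N3, N1. On the left-hand side of each reaction stands a single diazo ketone. On the right-hand side stand a ketene and a separate nitrogen molecule made of N3 and N1. The right-hand side has one new bond: C5-C6 forms. Two bonds of the left-hand side are gone: C5-C7 breaks and C6-N3 breaks. C7-C6, drawn single on the left, rises to a double bond, and N3-N1, drawn double on the left, rises to a triple bond. The one group that changes sits on C5, an atom whose bonds change: a trifluoromethyl group in the trifluoromethyl member, a cyanomethyl group in the cyanomethyl member. It is bonded directly to C5 on both sides of each reaction. In the cyanomethyl group, a methylene stands between C5 and the cyano group.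

The structures of reactants and products were optimised once, at B3LYP-D3(BJ)/def2-SVP, and their harmonic frequencies come from that level too; the level B3LYP-D3(BJ)/def2-SVP and the gas phase are common to the four reaction energies; one definition serves both members: right-hand side less left-hand side, taken between the separate, relaxed molecules of the two sides; two reaction energies within 1.0 kcal/mol of each other are too close to call; otherwise the more negative one is named as the lower; in the free energies the temperature is 298.15 K and each molecule is an ideal gas at 1 atm; one molecule ends as two in both reactions: translation and rotation are gained at the cost of vibration, a gain of entropy that the free energy counts and the electronic energy does not.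

In electronic energy, -23.2 kcal/mol is computed as the reaction energy of the trifluoromethyl member, -22.0 kcal/mol as that of the cyanomethyl member; the difference comes to 1.2 kcal/mol, and the lower value belongs to the trifluoromethyl member.

Taken in free energy, the reaction energy is -36.2 kcal/mol in the trifluoromethyl member's case and -34.2 kcal/mol in the cyanomethyl member's: the trifluoromethyl member is lower in reaction energy by 2.0 kcal/mol.

Subtracting the trifluoromethyl member's reaction energy from the cyanomethyl member's gives the energy of a formal exchange: the cyanomethyl member's reaction forwards, the trifluoromethyl member's backwards.

The step from electronic energy to free energy changes the reaction energy of the trifluoromethyl member by -13.0 kcal/mol and that of the cyanomethyl member by -12.2 kcal/mol; the difference was +1.2 kcal/mol and becomes +2.0 kcal/mol: a change of 0.8 kcal/mol.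

For 135 counted pairs from 108 reactions of the class, the median sizes are 12.5 kcal/mol for the shift of a reaction energy and 0.4 kcal/mol for the change of a difference; in eight pairs out of ten the change stays at 0.7 kcal/mol or less; for the 63 pairs that can be ranked in electronic energy, the ranking in free energy is the same in 48, reversed in none and too close to call in 15; this pair is one of the pairs counted for the class.

In the case of one more pair from this class, the difference in electronic energy serves as the estimate in free energy, to within 0.7 kcal/mol eight times out of ten; in 48 of the 63 ranked pairs the lower member stays the same; single reaction energies are shifted at least twice as much, 12.5 kcal/mol against 0.4 kcal/mol in the median; the accuracy of the harmonic treatment is not what these counts test.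

The rule, applied to this pair, misses by 0.8 kcal/mol, outside the 0.7 kcal/mol allowed; the trifluoromethyl member stays the lower member, in electronic energy and in free energy.

How often such an estimate holds was counted on some computed cases of the class; for further cases it may hold less often.

B3LYP-D3(BJ)/def2-SVP puts the electronic reaction energies too high: on the same geometries ωB97M-V/def2-TZVP gives -35.0 kcal/mol for the trifluoromethyl member and -33.0 kcal/mol for the cyanomethyl member.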